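The ring of atoms in which the bonds change holds four reacting atoms at the saddle point of `N#[C:3][C@H:6](O)[C:7](O)=[O:1]>>N#[C:3][O:1]/[C:7](O)=[CH:6]\O`: C3, C6, C7 and O1.

In this step a carbon-oxygen bond forms, a carbon-carbon bond breaks, a carbon-carbon single bond becomes a double bond and a carbon-oxygen double bond becomes a single bond; the steps of its class, steps that start from one molecule, taken from two public data sets and computed anew, all share this pattern of bonds between the same elements. The class takes in which changing bonds share an atom and leaves out all else in a structure; in size the members go up to 10 non-hydrogen atoms.

What enters the step? One small molecule, a carboxylic acid. Its carboxyl carbon C7 bears a hydroxyl group and the double-bonded oxygen O1, and it is bonded to C6. C6 is a stereocentre and carries a hydrogen, a second hydroxyl group and the cyano group, whose carbon C3 is triply bonded to nitrogen.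

Which bonds change, and between which atoms? C3-O1 forms and C6-C3 breaks, which takes the cyano group off C6 and places it on O1. In the same step C6-C7 rises to a double bond and C7-O1 drops to a single bond.

What is new in the product? O1 now bridges C3 and C7, and C3 bears only O1 and its nitrogen. C6 and C7 share the new double bond, with C6 bearing a hydrogen and a hydroxyl group and C7 bearing O1 and a hydroxyl group. C6 is a stereocentre no more.

Measured from the minimum at the reactant end of the path, the two barriers share one level, B3LYP-D3(BJ)/def2-SVP in the gas phase, which also gave geometries and harmonic frequencies; in this class one molecule passes through the saddle point. The zero-point energy is the vibrational energy left at absolute zero; the saddle point's share less the starting point's is added to the electronic barrier. In electronic energy the barrier is 97.9 kcal/mol, with zero-point energy 96.2 kcal/mol: this step's correction comes to -1.7 kcal/mol. 244 steps counted for the class: a median correction of -2.4 kcal/mol, four in five between -3.3 kcal/mol and -1.3 kcal/mol; this step's correction lies inside that range. With only the electronic barrier of a further step in hand: take off 2.4 kcal/mol, keep 1.1 kcal/mol as margin; at least four of five counted steps lay inside. Checked on this step itself: 95.5 kcal/mol from the rule, 96.2 kcal/mol from the calculation, a distance of 0.7 kcal/mol, inside the margin.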